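`COC(=O)[CH:6]=[N+:9]=[N-:8].COB(OC)[C:4]#[CH:1]`

The bonds change in a ring of five atoms at the saddle point: C6, N9 and N8 from the diazo ester, C4 and C1 from the alkyne. The diazo ester is `COC(=O)[CH:6]=[N+:9]=[N-:8]`, with the methyl ester group on C6 and the terminal nitrogen N8 carrying the formal negative charge. The alkyne is `COB(OC)[C:4]#[CH:1]`, where C4 holds the boron with its two methoxy groups and C1 is the end that bears hydrogen. Two new bonds are needed. C6-C4 forms, joining the two substituted carbons, and N8-C1 forms at the other side. Inside the alkyne, C4-C1 drops to a double bond, and C6-N9 drops to a single bond. What comes out is `COB(OC)[C:4]1=[CH:1][N:8]=[N:9][C@H:6]1C(=O)OC`, a ring in which the boron group and the ester group stand on neighbouring carbons. At the saddle point the ester carbonyl group is s-cis to the reacting C6-N9 double bond.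

For someone planning this cycloaddition the practical questions are plain. How high is the climb from the two partners, once they have found each other, to the saddle point? How much energy comes back when the ring has closed? And how does the answer depend on the level chosen for the energy?

A word on conventions is due here: unless something else is named, an energy here is an electronic energy at B3LYP-D3(BJ)/def2-SVP in the gas phase, and a barrier is counted from the complex of the two partners. The saddle point and the minima on both sides of it were optimised at this level, and every other level named below is a single point on those structures. The calculation finds a 22.0 kcal/mol barrier in electronic energy above the complex of the two partners at B3LYP-D3(BJ)/def2-SVP in the gas phase. Ring closure comes with a reaction energy of -32.0 kcal/mol in electronic energy between the minima at the two ends of the path at B3LYP-D3(BJ)/def2-SVP in the gas phase.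

Take next the level with the same functional name and the other basis set. It yields a 20.1 kcal/mol barrier in electronic energy above the complex of the two partners at B3LYP-D3(BJ)/6-31G(d)//B3LYP-D3(BJ)/def2-SVP in the gas phase. As for the difference, set against B3LYP-D3(BJ)/def2-SVP, B3LYP-D3(BJ)/6-31G(d)//B3LYP-D3(BJ)/def2-SVP lowers the barrier, counted from the complex of the two partners, by 2.0 kcal/mol, both in electronic energy in the gas phase. For the closed ring this level has a reaction energy of -35.9 kcal/mol in electronic energy between the minima at the two ends of the path at B3LYP-D3(BJ)/6-31G(d)//B3LYP-D3(BJ)/def2-SVP in the gas phase.

Two levels remain. The computed result at one of them is a 23.4 kcal/mol barrier in electronic energy above the complex of the two partners at M06-2X/6-31G(d)//B3LYP-D3(BJ)/def2-SVP in the gas phase. Here, set against B3LYP-D3(BJ)/def2-SVP, M06-2X/6-31G(d)//B3LYP-D3(BJ)/def2-SVP raises the barrier, counted from the complex of the two partners, by 1.3 kcal/mol, both in electronic energy in the gas phase. Its value for ring closure is a reaction energy of -38.1 kcal/mol in electronic energy between the minima at the two ends of the path at M06-2X/6-31G(d)//B3LYP-D3(BJ)/def2-SVP in the gas phase.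

At the other the saddle point stands at a 25.1 kcal/mol barrier in electronic energy above the complex of the two partners at M06-2X/6-311+G(d,p)//B3LYP-D3(BJ)/def2-SVP in the gas phase. The ring closure carries a reaction energy of -33.6 kcal/mol in electronic energy between the minima at the two ends of the path at M06-2X/6-311+G(d,p)//B3LYP-D3(BJ)/def2-SVP in the gas phase. For the barrier, set against B3LYP-D3(BJ)/def2-SVP, M06-2X/6-311+G(d,p)//B3LYP-D3(BJ)/def2-SVP raises the barrier, counted from the complex of the two partners, by 3.1 kcal/mol, both in electronic energy in the gas phase.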